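Before any number, what can the drawings alone tell? The acetyl member runs as `C/[N+:6]([CH2-:4])=[CH:8]\[C:5](C)=O.C[C:9]#[C:7]c1ncco1>>C[N:6]1[CH2:4][C:9](C)=[C:7](c2ncco2)[C@@H:8]1[C:5](C)=O`, and the vinyl member runs as `C=C/[CH:8]=[N+:6](\C)[CH2-:4].C[C:9]#[C:7]c1ncco1>>C=C[C@@H:8]1[N:6](C)[CH2:4][C:9](C)=[C:7]1c1ncco1`. Both start from the same alkyne, `C[C:9]#[C:7]c1ncco1`, with a methyl group on C9 and an oxazole ring on C7. In the other partner, three atoms react at their ends: C4 is a methylene end, N6 carries a methyl group and stands in the middle, and C8 carries the group that varies. That partner is `[CH2-:4]/[N+:6](C)=[CH:8]/[C:5](C)=O` in one member and `C=C/[CH:8]=[N+:6](/[CH2-:4])C` in the other. Two bonds form, C4-C9 and C8-C7, and a five-membered ring closes. C7-C9, triple in the alkyne, is drawn double in the product, and N6-C8, drawn double in the other partner, becomes single.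

What, then, does the change touch? The varied group stands directly on C8, an atom that takes on a new bond in the step. The acetyl group joins C8 through its carbonyl carbon C5.

What would one expect from these structures alone? The forecaster reasoned that an acetyl group would draw the negative charge onto its oxygen and leave a poorer nucleophile. It expected the acetyl group to stabilise the reactant, so that bending it toward the transition state would cost more. A vinyl group should extend the conjugation and stabilise the reactant only weakly, which would leave the partner reactive. The forecaster concluded that the vinyl member would have the lower barrier, and it guessed a size for the gap.

Unless the sentence names something else, read every energy as electronic energy at ωB97M-V/def2-TZVP on geometries from B3LYP-D3(BJ)/def2-SVP in the gas phase and every barrier as measured from the complex of the two partners. The blind forecast that the vinyl member would have the lower barrier holds: the barrier in electronic energy above the complex of the two partners at ωB97M-V/def2-TZVP//B3LYP-D3(BJ)/def2-SVP in the gas phase for the vinyl member, 6.0 kcal/mol, is lower than that for the acetyl member, 9.9 kcal/mol. On the size of the difference, the blind forecast of 3.0 kcal/mol for the gap by which the vinyl member would lie below the other, both barriers taken in electronic energy above the complex of the two partners at ωB97M-V/def2-TZVP//B3LYP-D3(BJ)/def2-SVP in the gas phase, came out 0.9 kcal/mol too small, which counts as a hit. With the group on C8 as the one change, the barrier in electronic energy above the complex of the two partners at ωB97M-V/def2-TZVP//B3LYP-D3(BJ)/def2-SVP in the gas phase of the vinyl member lies 3.9 kcal/mol below that of the acetyl member.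

What has to be known next is what sits at each transition state. Before the two can be compared, by bond order is meant the Wiberg bond order in the IAO basis, by charge the IAO charge, at B3LYP-D3(BJ)/def2-SVP.

The new bond at the varied atom is C8-C7: how far has it come in each member? The two members are about the same in the share of its change in bond order that C8-C7 has made and the charge on C9, all at the transition state. That leaves the other new bond, C4-C9, at the methylene end. How far has that one come? C4-C9 has made 29% of its change in bond order at the transition state of the acetyl member, and C4-C9 has made 24% of its change in bond order at the transition state of the vinyl member. Where on the path do these structures lie? The transition state is early in both members. And where does each path end? The reaction energy in electronic energy between the minima at the two ends of the path at ωB97M-V/def2-TZVP//B3LYP-D3(BJ)/def2-SVP in the gas phase for the acetyl member, -69.6 kcal/mol, is higher than that for the vinyl member, -77.4 kcal/mol.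

Charge remains to be asked about, atom by atom, on the carbons that take on new bonds. On C7, the acetyl member shows -0.10 e on C7 at the transition state of the acetyl member, and the vinyl member shows -0.12 e on C7 at the transition state of the vinyl member. At the varied atom, the charge on C8 at the transition state of the acetyl member, -0.18 e, is more negative than that at the transition state of the vinyl member, -0.11 e. At the methylene end, the charge on C4 at the transition state of the vinyl member, -0.28 e, is more negative than that at the transition state of the acetyl member, -0.22 e. Does the charge on C4 at the transition state go along with the barrier in this pair? In this pair the lower barrier in electronic energy above the complex of the two partners at ωB97M-V/def2-TZVP//B3LYP-D3(BJ)/def2-SVP in the gas phase goes with the more negative charge on C4 at the transition state.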